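At the reactant end of the path, before any bond has started to change, all the atoms belong to one bicyclic molecule, `CC1(C)[C@@H](C=O)[C@H:9]2[CH:6]=[N:8][C@@H:3]1[N:5]=[N:7]2`. The step as drawn is `CC1(C)[C@@H](C=O)[C@H:9]2[CH:6]=[N:8][C@@H:3]1[N:5]=[N:7]2>>CC1(C)[C@@H](C=O)[CH:9]=[CH:6][N:8]=[CH:3]1.[N:7]#[N:5]`. The step drawn here, read from left to right, is a retro-Diels-Alder loss of dinitrogen from the bicyclic adduct of an azine and an alkene.

Take the reactant atom by atom. C9 and C3 are the two bridgeheads, each with one hydrogen, and three links of two atoms each run between them. One link is C6 and N8, joined by a double bond; C6 carries one hydrogen, and N8 carries nothing beyond its two ring bonds. The second link is N7 and N5, also joined by a double bond, with N7 attached to C9 and N5 attached to C3. The third link is made of two carbons that carry no label. The one attached to C9 bears a hydrogen and a formyl group, and the one attached to C3 bears two methyl groups. Every ring in this cage has six members.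

What has to happen can be read from the two ends of the arrow. C9-N7 breaks, and N5-C3 breaks. With those two bonds gone, the pair N7 and N5 has no link to the rest of the molecule and leaves as dinitrogen, `[N:7]#[N:5]`, and N7-N5 rises to a triple bond. The remainder is `CC1(C)[C@@H](C=O)[CH:9]=[CH:6][N:8]=[CH:3]1`. In this structure C9-C6 rises to a double bond, C3-N8 rises to a double bond, and N8-C6 drops to a single bond. The cage has become one six-membered ring with a single nitrogen in it. The drawing changes nothing at the formyl group or at the two methyl groups. The neighbours of the reacting carbons also stay as they were: C9 is still attached to the carbon bearing the formyl group, and C3 is still attached to the carbon bearing the two methyl groups. Each of C9, C6 and C3 keeps its one hydrogen in the product.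

How far a bond has come means the share that it has made of its change in Wiberg bond order between the path's two ends; energies are electronic, at B3LYP-D3(BJ)/def2-SVP, in the gas phase, counted from the minimum at the reactant end of the path. The barrier comes to 7.4 kcal/mol, the reaction energy to -33.6 kcal/mol. The saddle point has C9-N7 at 1.88 Å (bond order 0.54) and N5-C3 at 1.76 Å (bond order 0.61). The 376 steps of its class, computed alike, have a median of 39% for how far the two breaking bonds have come at the saddle point, and eight of ten lie between 36% and 42%; here it is 38% on the mean: this step lies inside that span. Cut in two at their median reaction energy, -35.3 kcal/mol, these steps stand so: the more downhill half has its saddle points at a median of 38%, the other half at 39%: within a point of each other: in this class the two halves do not part; this step is of the less downhill half. Three classes computed alike, in the order of their median reaction energies, each with that median and with the median of how far the bonds have come at its saddle points: this step's class, 376 steps: -35.3 kcal/mol, 39%; a 1,3-dipolar cycloaddition of a nitrile oxide to an alkene, 1,493 steps: -34.6 kcal/mol, 26%; a retro-hetero-Diels-Alder loss of sulfur dioxide from a sultine to a diene, 276 steps: +7.3 kcal/mol, 55%. Within 3 points of the median of this step's class: there lie eight of ten or more of its steps, and so much a next step of the class has to allow for. At the more reliable ωB97M-V/def2-TZVP the median reaction energy for the 1,3-dipolar cycloaddition of a nitrile oxide to an alkene would be about -45 kcal/mol in place of -34.6 kcal/mol.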